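Question: what can be said about the barrier of this rearrangement before anything is computed for this molecule, and how does that statement compare with the calculation?

The answer starts from the drawings. The reactant is `C[O:1][CH:3](C)[C:5](N)(O)[CH2:4]N` and the product is `C[O:1][C:5](N)(O)[CH:3](C)[CH2:4]N`. In the reactant the methoxy oxygen O1 is bonded to C3, and C3 is bonded to C5, the carbon that carries an amino group and a hydroxyl group. C5 also holds the aminomethyl carbon C4. In the product O1 stands on C5 and C4 stands on C3. The two substituents have therefore changed places across the C3 to C5 link, which itself stays as drawn. Four bonds are involved. C3-C4 forms and C5-O1 forms. C5-C4 breaks and C3-O1 breaks. At the transition state the reacting atoms O1, C3, C4 and C5 form a ring of four atoms.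

To which group of computed reactions does this one belong? The class is defined by the bonds that form and break (C3-C4 and C5-O1 form, and C5-C4 and C3-O1 break), by one reactant molecule and by the RGD1 data set, computed anew at B3LYP-D3(BJ)/def2-SVP; nothing else is shared by rule. The numbers of the class are counted over the 57 reactions of this class from the RGD1 data set that we have computed anew, each with a path of our own that joins its two ends.

Which distances do these transition states show? For the new carbon-carbon contact the spread runs from a 10th-percentile C3-C4 length of 2.06 Å at the transition states of the class to a 90th-percentile C3-C4 length of 2.33 Å. On the breaking side the upper marks are a 90th-percentile C5-C4 length of 2.37 Å and a 90th-percentile C3-O1 length of 2.46 Å.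

What does this give for the present molecule, bond by bond? For the migrating carbon's new bond, the class card's estimate of 2.15 Å for C3-C4 at the transition state, made without this reaction, came out 0.06 Å too short. For the oxygen's new bond, the class card's estimate of 2.38 Å for C5-O1 at the transition state, made without this reaction, came out 0.04 Å too short. For the carbon-carbon bond that is given up, the class card's estimate of 2.23 Å for C5-C4 at the transition state, made without this reaction, came out 0.16 Å too short. For the carbon-oxygen bond that is given up, the class card's estimate of 2.18 Å for C3-O1 at the transition state, made without this reaction, came out 0.25 Å too long. The optimised saddle point of this reaction itself has lengths of 2.21 Å for C3-C4 and 2.42 Å for C5-O1 and 2.39 Å for C5-C4 and 1.93 Å for C3-O1 at the transition state.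

How far has one bond come relative to another? A scale is needed here: the bond orders are of Wiberg's kind, in the IAO basis, at B3LYP-D3(BJ)/def2-SVP. On that scale, at the transition state, C3-O1 is less advanced than C5-C4. Between the oxygen's old bond and the carbon's new one, at the transition state, C3-C4 is less advanced than C3-O1. Of the two new bonds, C3-C4 is further along than C5-O1 at the transition state. As for the place on the path, the saddle point is central.

Now the energies, with their convention stated once: energies are given in electronic energy at ωB97M-V/def2-TZVP//B3LYP-D3(BJ)/def2-SVP in the gas phase, unless something else is named, and a barrier is counted from the minimum at the reactant end of the path. The anchor is a median barrier of the class of 86.7 kcal/mol in electronic energy above the minimum at the reactant end of the path. Toward the bottom of the distribution stands a 10th-percentile barrier of the class of 81.9 kcal/mol. How high does the card place this reaction? The answer, obtained before the molecule's own path was looked at, is this: the class card's estimate of 86.7 kcal/mol for the barrier in electronic energy above the minimum at the reactant end of the path at ωB97M-V/def2-TZVP//B3LYP-D3(BJ)/def2-SVP in the gas phase, made without this reaction, came out 0.4 kcal/mol too high. How reliable is such a figure over the counted reactions? The test of the method yields a mean absolute error of 4.1 kcal/mol for the card's own estimate of the barrier in electronic energy (the median of the other members), each member left out in turn. What does the path of this molecule itself show? Its own saddle point corresponds to a barrier of 86.3 kcal/mol in electronic energy above the minimum at the reactant end of the path at ωB97M-V/def2-TZVP//B3LYP-D3(BJ)/def2-SVP in the gas phase. Between the two minima the calculation finds a reaction energy of -8.4 kcal/mol in electronic energy between the minima at the two ends of the path at ωB97M-V/def2-TZVP//B3LYP-D3(BJ)/def2-SVP in the gas phase.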